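`c1ccc([N+:2](=[CH2:3])[O-:6])cc1.C[CH:8]=[CH2:1]`

What does exchanging one group on the alkene do to the barrier and the transition state of its ring-forming addition to a nitrone?

The single change is the group on C8: methyl in `C=CC`, nitro in `C=C[N+](=O)[O-]`. The partner in both reactions is `C=[N+]([O-])c1ccccc1`. The methyl member is drawn as `c1ccc([N+:2](=[CH2:3])[O-:6])cc1.C[CH:8]=[CH2:1]>>C[C@@H:8]1[O:6][N:2](c2ccccc2)[CH2:3][CH2:1]1`, and the nitro member as `c1ccc([N+:2](=[CH2:3])[O-:6])cc1.O=[N+]([O-])[CH:8]=[CH2:1]>>O=[N+]([O-])[C@H:8]1[O:6][N:2](c2ccccc2)[CH2:3][CH2:1]1`.

Reading these structures, C3-C1 forms and O6-C8 forms in the same step. As drawn, C3-N2 and C1-C8 each drop to a single bond. The changed group therefore sits directly on a reacting atom, the carbon that takes up the oxygen, while the methylene end C1 stands one atom away from it. The product carries a five-membered ring holding one oxygen and one nitrogen.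

Two questions are open. How high is the barrier with each group? And how do the two new bonds stand at each transition state?

On the energy, what follows is electronic energy at ωB97M-V/def2-TZVP on geometries from B3LYP-D3(BJ)/def2-SVP in the gas phase, with each barrier counted from the separated molecules, wherever nothing else is named. Each member's transition state is the endo one; the exo paths are not compared here. In the calculation, going from the methyl member to the nitro member lowers the barrier in electronic energy above the separated molecules at ωB97M-V/def2-TZVP//B3LYP-D3(BJ)/def2-SVP in the gas phase by 5.6 kcal/mol, from 10.4 kcal/mol to 4.8 kcal/mol.

For the bonds, the bond orders are of Wiberg's kind, in the IAO basis, at B3LYP-D3(BJ)/def2-SVP. The bond to ask about next is O6-C8, at the carbon that bears the changed group. Here the share of its change in bond order that O6-C8 has made at the transition state of the nitro member, 22%, is smaller than that at the transition state of the methyl member, 30%. The other new bond is C3-C1, at the methylene end of the alkene, and for it the share of its change in bond order that C3-C1 has made at the transition state of the nitro member, 44%, is larger than that at the transition state of the methyl member, 38%. Within the nitro member, at the transition state of the nitro member, O6-C8 is less advanced than C3-C1.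

How evenly do the two bonds change? The computed answer is that the synchronicity at the transition state of the methyl member, 0.88, is larger than that at the transition state of the nitro member, 0.68. Taking both bonds at once, the mean share of their change in bond order that the two forming bonds have made at the transition state of the methyl member, 34%, and that at the transition state of the nitro member, 33%, are about the same. As for the place on the path, the transition state is early in both members.

Where does the step end? For the two ring products, the reaction energy in electronic energy between the separate, relaxed molecules of the two sides at ωB97M-V/def2-TZVP//B3LYP-D3(BJ)/def2-SVP in the gas phase for the methyl member, -40.5 kcal/mol, is higher than that for the nitro member, -41.9 kcal/mol.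

Finally, the calculation also has the barriers at the level of the geometries: the barrier in electronic energy above the separated molecules at B3LYP-D3(BJ)/def2-SVP in the gas phase for the methyl member, 4.5 kcal/mol, is higher than that for the nitro member, -3.0 kcal/mol.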